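The bonds to be made and broken are read from `COC(=O)c1ccc(/[N:8]=[C:2](\C)[O:6][C:7](C)=O)cc1>>COC(=O)c1ccc([N:8]([C:2](C)=[O:6])[C:7](C)=O)cc1`: N8-C7 forms and O6-C7 breaks. The step drawn here, read from left to right, is a Mumm rearrangement. The left side is one molecule, an open-chain isoimide built on a benzene ring whose two substituents stand para to each other: a methyl ester and N8. N8 is joined to C2 by a double bond, and C2 is joined by a single bond to O6, which in turn is joined to C7, the carbonyl carbon of an acetyl group. C2 carries a methyl group, and the drawing places that methyl group cis to the aryl ring across the double bond, with O6 trans to the ring. The right side is again one molecule, an isomer of the first: an imide in which N8 bears two acetyl groups. One of these acetyl groups has C2 as its carbonyl carbon and O6 as its carbonyl oxygen; the other has C7 as its carbonyl carbon. The new N8-C7 bond joins the nitrogen to the acetyl carbon that O6 held on the left side, and with O6-C7 gone, O6 is bonded to C2 alone. C2-O6 rises to a double bond, and C2-N8 drops to a single bond. In this class one molecule becomes another; energies, geometries and harmonic frequencies alike come from B3LYP-D3(BJ)/def2-SVP, gas phase; for both reaction energies the reactant side's energy is taken off the product side's: a difference between the reactant and the product, each at its lowest located minimum; 298.15 K, every species an ideal gas at 1 atm. A correction of +1.5 kcal/mol leads from this step's reaction energy of -13.2 kcal/mol in electronic energy to -11.7 kcal/mol in free energy. +1.2 kcal/mol is the entropy term by itself: with the count of molecules unchanged, translation carries over and rotation nearly so; the remaining +0.3 kcal/mol of the correction comes from zero-point energy and thermal enthalpy. Leaving the class aside and counting all 14,077 computed steps in which one molecule becomes another, none larger than 26 non-hydrogen atoms, the middle one of the corrections is 0.0 kcal/mol; four in five stay between -1.7 kcal/mol and +2.8 kcal/mol; without a class to go by, the estimate is the electronic reaction energy itself, give or take 2.8 kcal/mol. The 147 steps counted for this class have their median correction at +1.7 kcal/mol, and four in five of the corrections lie between +1.0 kcal/mol and +2.3 kcal/mol; this step lies inside that range. The reaction energy in free energy of a further step of this class is estimated by its electronic reaction energy plus 1.7 kcal/mol, the margin being 0.7 kcal/mol, as far as that range reaches from the median; what the margin covers is the correction's spread, not the error of a reaction energy. Here the rule by the count of molecules leaves -13.2 kcal/mol as it stands, and the calculation gives -11.7 kcal/mol: a gap of 1.5 kcal/mol, inside that rule's margin of 2.8 kcal/mol. With the class's median instead, -13.2 kcal/mol plus 1.7 kcal/mol makes -11.5 kcal/mol, 0.2 kcal/mol away from the computed -11.7 kcal/mol, inside the class's margin of 0.7 kcal/mol; of the two the class's rule lands nearer.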